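The step starts from these structures: `COCc1ccc([N+:10]#[C-:2])cc1.Cl[c:8]1[n:3][n:9][c:4](Cl)[n:11][n:6]1>>COCc1ccc([N:10]=[C:2]2[C@:8]3(Cl)[N:3]=[N:9][C@@:4]2(Cl)[N:11]=[N:6]3)cc1`. C2 is the terminal carbon of the isocyanide and is bound only to N10, and N10 stands on an aryl ring that carries a methoxymethyl group in the para position. The other partner is a six-membered ring of four nitrogens and two carbons. C8 and C4 each carry a chlorine, C8 sits between N3 and N6, and C4 sits between N9 and N11.

As drawn, from left to right, this step is a [4+1] cycloaddition of an isocyanide to a 1,2,4,5-tetrazine.

Two bonds form, C2-C8 and C2-C4, so C2 ends up joined to both ring carbons. N9-N3 and N6-N11 each rise to a double bond. C8-N3, C8-N6, N11-C4 and C4-N9 each drop to a single bond, and C2-N10 drops from a triple to a double bond.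

How high is the barrier of this step, from which starting point is it counted, and what becomes of the number when the level or the medium changes? Unless something else is named, an energy here is an electronic energy at ωB97M-V/def2-TZVP on geometries from B3LYP-D3(BJ)/def2-SVP in the gas phase and a barrier is counted from the separated molecules. The saddle point of the step has a barrier of 13.9 kcal/mol at ωB97M-V/def2-TZVP//B3LYP-D3(BJ)/def2-SVP in the gas phase, in electronic energy, above the separated molecules.

The separated molecules are one possible zero. The two partners also form a complex, which is a minimum of its own, and the calculation gives a barrier of 19.3 kcal/mol at ωB97M-V/def2-TZVP//B3LYP-D3(BJ)/def2-SVP in the gas phase, in electronic energy, above the complex of the two partners.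

How far apart do the two zeros lie? Counted from the complex of the two partners the barrier in electronic energy at B3LYP-D3(BJ)/def2-SVP in the gas phase is 7.9 kcal/mol higher than counted from the separated molecules. The depth of the complex is no sharp number here: in a double-zeta basis close partners borrow each other's basis functions, and that lowers both the complex and the transition state by a few kcal/mol against the separated molecules.

What do other levels give when the structures stay the same? Level after level on the same structures (the saddle point and the minima on both sides, from B3LYP-D3(BJ)/def2-SVP), the barrier in electronic energy above the separated molecules in the gas phase reads 9.3 kcal/mol at B3LYP-D3(BJ)/def2-SVP, 12.8 kcal/mol at B3LYP-D3(BJ)/def2-TZVP, 12.2 kcal/mol at ωB97X-D/6-311+G(d,p), 15.4 kcal/mol at ωB97X-D/def2-TZVP and 13.9 kcal/mol at ωB97M-V/def2-TZVP.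

Each of these can also be set against the level of the geometries. With B3LYP-D3(BJ)/def2-SVP as the reference, B3LYP-D3(BJ)/def2-TZVP//B3LYP-D3(BJ)/def2-SVP gives a barrier, counted from the separated molecules, that is 3.5 kcal/mol higher, in electronic energy in the gas phase. Next comes the second functional with the smaller basis: with B3LYP-D3(BJ)/def2-SVP as the reference, ωB97X-D/6-311+G(d,p)//B3LYP-D3(BJ)/def2-SVP gives a barrier, counted from the separated molecules, that is 2.9 kcal/mol higher, in electronic energy in the gas phase. The same functional with the other basis completes the set: with B3LYP-D3(BJ)/def2-SVP as the reference, ωB97X-D/def2-TZVP//B3LYP-D3(BJ)/def2-SVP gives a barrier, counted from the separated molecules, that is 6.1 kcal/mol higher, in electronic energy in the gas phase.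

What does a continuum medium do to the count? Four calculations address this question. At B3LYP-D3(BJ)/def2-SVP, in electronic energy, a conductor-like polarizable continuum model of acetonitrile in place of the gas phase moves the barrier, counted from the separated molecules, by 0.8 kcal/mol: the two values count as about the same. At B3LYP-D3(BJ)/def2-SVP, in electronic energy, the SMD (solvation model based on density) continuum model of acetonitrile in place of the gas phase raises the barrier, counted from the separated molecules, by 1.6 kcal/mol. At B3LYP-D3(BJ)/def2-SVP, in electronic energy, a conductor-like polarizable continuum model of toluene in place of the gas phase moves the barrier, counted from the separated molecules, by 0.5 kcal/mol: the two values count as about the same. At B3LYP-D3(BJ)/def2-SVP, in electronic energy, the SMD (solvation model based on density) continuum model of toluene in place of the gas phase raises the barrier, counted from the separated molecules, by 1.8 kcal/mol.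

Where does the step lead? The step has a reaction energy of -0.1 kcal/mol at ωB97M-V/def2-TZVP//B3LYP-D3(BJ)/def2-SVP in the gas phase, in electronic energy, between the minima at the two ends of the path. The path shows a reaction energy of 2.5 kcal/mol at B3LYP-D3(BJ)/def2-SVP in the gas phase, in electronic energy, between the minima at the two ends of the path.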